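`C/[N+:5]([O-:6])=[CH:9]/C1CC1.C/[CH:4]=[CH:7]\C(F)(F)F`

Student: Which bonds change when this nitrone adds to this alkene, and how high is the barrier?

Tutor: Start with the ring of five atoms in which the bonds change: C9, N5, O6, C7 and C4. Those labels sit on the structures of the reaction as drawn: `C/[N+:5]([O-:6])=[CH:9]/C1CC1.C/[CH:4]=[CH:7]\C(F)(F)F>>C[N:5]1[O:6][C@@H:7](C(F)(F)F)[C@@H:4](C)[C@@H:9]1C1CC1`. The step drawn here, read from left to right, is a 1,3-dipolar cycloaddition of a nitrone to an alkene.

Let us read the left side atom by atom. N5 carries a methyl group and O6, and a double bond joins it to C9, which bears the cyclopropyl group. N5 has the formal positive charge, and O6 has the formal negative charge. In the alkene, C4 bears a methyl group and C7 bears the trifluoromethyl group, with a double bond between these two carbons.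

Now the right side. A ring closes through N5, O6, C7, C4 and C9, and it carries no formal charges. C9 keeps the cyclopropyl group, C4 keeps its methyl group, C7 keeps the trifluoromethyl group, and N5 keeps its methyl group. N5-O6 is drawn as a single bond on both sides.

Reading across the arrow, two bonds form: C9-C4 and O6-C7. C9-N5 drops to a single bond, and C4-C7 drops to a single bond. The shape of the transition state here is endo, with the methyl group on the alkene as the reference group.

For the numbers that come next, note that here the level is B3LYP-D3(BJ)/def2-SVP in the gas phase, energies are told in electronic energy and a barrier is measured from the complex of the two partners, save where something else is named. Likewise, bond orders are Wiberg bond orders in the IAO basis.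

Where does the transition state lie on the path? The transition state is reached at 51% of the stretch of the path in which the bonds change.

How far have the forming bonds come at that point? The two forming bonds have made 41% of their change in bond order at the transition state, on average: by that measure (under 40% early, over 60% late) it is central; where it lies on the way, in per cent of the stretch, is another measure.

Now look at the atoms themselves, C9 with C4 and O6 with C7, at the saddle point. 51% of the way along the stretch of the path in which the bonds change, the electronic energy at B3LYP-D3(BJ)/def2-SVP in the gas phase lies 16.2 kcal/mol above the complex of the two partners; C9-C4 measures 2.11 Å (bond order 0.44), O6-C7 measures 2.10 Å (0.36).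

You also asked how high that saddle point stands. The calculation gives a barrier of 16.2 kcal/mol at B3LYP-D3(BJ)/def2-SVP in the gas phase, in electronic energy, above the complex of the two partners. Beside it stands a barrier of 19.9 kcal/mol at ωB97M-V/def2-TZVP//B3LYP-D3(BJ)/def2-SVP in the gas phase, in electronic energy, above the complex of the two partners.

Along the path the bonds change in one stage.

Now look once more at C9-C4 and O6-C7. 99% of the way along the stretch of the path in which the bonds change, the electronic energy at B3LYP-D3(BJ)/def2-SVP in the gas phase lies 10.3 kcal/mol below the complex of the two partners; C9-C4 measures 1.60 Å (bond order 0.93), O6-C7 measures 1.56 Å (0.88). At 99% of that stretch the path is not yet at its end: the energy there lies 7.8 kcal/mol above the minimum at the product end of the path. The step carries a -18.1 kcal/mol reaction energy at B3LYP-D3(BJ)/def2-SVP in the gas phase, in electronic energy, between the minima at the two ends of the path.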